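Every bond stays in place on both sides of the step. One drawing serves for both ends: `[CH2:5]1[N:2]([C:6](=[O:4])[CH:1]2C[CH2:7]2)[CH2:3]CC(=C(c2ccc(cc2)-c2cc(C#N)ccc2)c2nc3c(cc(c(c3)C(F)(F)F)F)[nH]2)C1`. I read the moving bond off it: C6-N2, joining the carbonyl carbon to the ring nitrogen. The motion is a rotation around the bond from carbon to nitrogen of a tertiary amide. I see C6 carrying O4, N2 and C1, where a cyclopropyl group begins. The neural network potential OrbMol v2 supplied the geometries and energies. N2 sits in a piperidine ring and holds C3 and C5. C5 and C3 trade places: C5 is on the side of O4 in the form it leaves, C3 in the form it reaches. C5 and C3 are alike in the drawing, so any gap between the ends comes from the shape of the rest.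

The forecaster worked blind, with the drawing, the type of step and a note on the start, and no number. The forecaster reasoned that the nitrogen lone pair fed the carbonyl, and that turning the bond broke that donation, leaving a barrier set by the lost resonance and adjusted by crowding. With no surrounding medium to stabilise the charge-separated start, the forecaster looked for a lower barrier than in a polar liquid. The cyclopropyl group seemed to donate a little into the carbonyl and to press on C3 or C5, and both effects appeared to trim the barrier. The ring also held the substituents of N2 back and let the nitrogen pucker at the saddle point, which favoured a moderate value. The remote alkene and its aryl groups made the two ends almost equivalent and seemed to have hardly any say in the barrier. With the lone pair uncoupled at the saddle point, the forecaster pictured C6-N2 stretching toward a single bond.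

Now I open the calculation. OrbMol v2 imitates ωB97M-V/def2-TZVPD. I take the energies first. The zero is the starting minimum, in gas-phase electronic energy. The step takes a climb of 13.2 kcal/mol to the saddle point. The barrier comes from a single initial conformer. The guess for the barrier, 14.5 kcal/mol, lay 1.3 kcal/mol too high. End minus start is 0.5 kcal/mol, too little to call one the lower.

Now I follow the atoms. The dihedral angle O4-C6-N2-C3 is about 165° in the form it leaves, 60° at the transition state and about 0° in the form it reaches. The torsion O4-C6-N2-C5 is about 0° in the form it leaves, -62° at the transition state and about -165° in the form it reaches. At the transition state C5 and C3 straddle the carbonyl plane and lean toward O4. The total of the bond angles around N2 moves from 358° through about 330° in the transition state to 359°. I look at the moving bond itself. At the transition state C6-N2 comes to 1.44 Å; it is 1.37 Å in the form it leaves and 1.37 Å in the form it reaches. The guess of 1.45 Å for the axis at the saddle point was 0.01 Å too long. C6-O4 runs from 1.22 Å in the form it leaves to 1.21 Å at the saddle point and to 1.22 Å in the form it reaches. The group joined through C6-C1 turns as well: in the form it leaves the torsion N2-C6-C1-C7 is about -165°, at the transition state -147°, in the form it reaches about -125°. Only one of the two paths over the top was calculated.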